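The bonds to be made and broken are read from the reaction as drawn, `C[C:5](=[CH2:9])[C:8](c1ccccc1F)=[N+:1]=[N-:6]>>C[C:5]1=[C:8](c2ccccc2F)[N:1]=[N:6][CH2:9]1`. The step drawn here, read from left to right, is a 1,5-electrocyclisation of a vinyldiazo compound to a 3H-pyrazole. The one new bond is C9-N6, and it joins the two ends of the reactant's open chain; no pair of atoms bonded on the left stands apart on the right. In the reactant, C9 is a methylene end, double-bonded to C5. C5 is singly bonded to C8, and C8 is double-bonded to N1, which is in turn double-bonded to the terminal N6. N1 bears a formal positive charge and N6 a formal negative charge. The product is a neutral five-membered ring with no formal charges. C9-C5 drops to a single bond and C5-C8 rises to a double bond in the same step. The link between C8 and N1 is a single bond on the product side. A methyl group sits on C5 and an ortho-fluorophenyl group on C8. Neither nitrogen carries a substituent, and C9, with its two hydrogens, is the one saturated member of the ring. Each reaction energy is taken between the reactant and the product, each at its lowest located minimum; both levels are run on one set of geometries, from B3LYP-D3(BJ)/def2-SVP; electronic energies in the gas phase are used throughout. This step's reaction energy is -11.0 kcal/mol at B3LYP-D3(BJ)/def2-SVP and -16.8 kcal/mol at ωB97M-V/def2-TZVP; that is a shift of -5.8 kcal/mol. For this class (97 counted steps), the median shift is -6.7 kcal/mol and eight of ten fall between -7.8 kcal/mol and -5.7 kcal/mol; this step is among those counted and lies inside that span. As to a further step of the class, take 6.7 kcal/mol off the value at B3LYP-D3(BJ)/def2-SVP, and the result estimates that step's reaction energy at ωB97M-V/def2-TZVP, give or take 1.1 kcal/mol (how far that span reaches from its median); the margin is on the shift between the two levels alone, not on how accurate either level is. Worked on this step, -11.0 kcal/mol less 6.7 kcal/mol makes -17.7 kcal/mol; the calculation at ωB97M-V/def2-TZVP has -16.8 kcal/mol, a gap of 0.9 kcal/mol, inside the margin.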